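Which bonds change in this enol ester, and how high is its barrier?

Take the step as drawn: `COC[C:6](=[O:3])/[CH:4]=[CH:9]\[O:8][C:1](C)=O>>COC/[C:6]([O:3][C:1](C)=O)=[CH:4]/[CH:9]=[O:8]`.

As drawn, from left to right, this step is a 1,5-shift of an acyl group between the two oxygens of an enol ester of a 1,3-dicarbonyl compound.

Begin with the groups around the reacting atoms of the reactant. C6 is a ketone carbon: it carries O3 as its carbonyl oxygen, a methoxymethyl group on one side and C4 on the other. C4 and C9 are the two carbons of the alkene, and each bears one hydrogen. C9 also carries O8, the enol oxygen. O8 in turn is bonded to C1, the carbonyl carbon of an acetyl group, whose other substituents are a methyl group and its own carbonyl oxygen. The reacting atoms therefore form a chain that runs O3, C6, C4, C9, O8, with C1 attached at the O8 end, and in the reactant O3 has C6 as its sole bonded partner.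

Now the bonds. At the acetyl carbon, O3-C1 forms and O8-C1 breaks, and C1 keeps its methyl group and its carbonyl oxygen. The other four changes lie along the chain, and each is a change of order. C6-C4 rises to a double bond. O3-C6 drops to a single bond. C9-O8 rises to a double bond. C4-C9 drops to a single bond. In the product, C9 is an aldehyde carbon with O8 as its carbonyl oxygen, and C6 is an enol carbon that bears the methoxymethyl group and O3, now the ester oxygen of the acetyl group.

In this class one molecule passes through the saddle point; level, geometries and harmonic frequencies: B3LYP-D3(BJ)/def2-SVP, gas phase; both barriers count from the reactant at its lowest located minimum.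

Vibrations keep half a quantum each even at absolute zero: the zero-point energy; its change on the way to the saddle point goes into the barrier.

In electronic energy 14.2 kcal/mol, with zero-point energy 13.6 kcal/mol: this reaction's correction comes to -0.6 kcal/mol.

213 reactions counted for the class: a median correction of -0.5 kcal/mol, four in five between -0.9 kcal/mol and -0.3 kcal/mol.

Among these reactions a correction of -0.5 kcal/mol brought the electronic barrier to the one with zero-point energy, within a margin of 0.4 kcal/mol, in at least four cases in five.

What the median correction gives here, 13.7 kcal/mol, misses the computed 13.6 kcal/mol by 0.1 kcal/mol: inside the margin.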